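`[Rh+2:5]<-1<-2<-3<-4(<-[n:1]5c6ccccc6ncc5-c5[cH:3]/c(c6c(cccc6)o5)=N\O)([O:2]C(=[O:6])C)<-[c-]5(C)[c]4(C)[c]3([c]2(C)[c]51C)C>>[Rh+2:5]<-1<-2<-3<-4<-5(<-[O:2]=C([OH:6])C)(<-[c]6([c]4([c-]1([c]3(C)[c]26C)C)C)C)[c:3]1c(oc2ccccc2/c1=N/O)-c1cnc2ccccc2[n:1]15`

The walk opens at the oxime, whose hydroxyl stands on a nitrogen doubly bonded to a carbon of the chromene ring. The next ring carbon is C3, which carries H3, and the one after it carries the quinoxaline, whose ring nitrogen N1 reaches Rh5. The ligands on Rh5 at the start include pentamethylcyclopentadienyl and acetate. Arrows in the drawing mark atoms through which ligands lend electrons to the metal, and neighbouring carbons with arrows are held side-on as one unit. The acetate sits on Rh5 through O2 and ends in O6. It is not drawn, but at the start C3 is in contact with Rh5. What happens here is a carbon-hydrogen cleavage at rhodium in which a bound carboxylate takes the hydrogen. As drawn, Rh5-C3 and H3-O6 form, and C3-H3 breaks. Both geometries and energies rest on the neural network potential OrbMol v2. The complex bears a single positive charge, and no counterion was included. This is one step of the cycle, from a complex taken as already formed. The start is the form with one carboxylate arm free, and the cost of reaching it from the chelate is left out.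

Given a note on the starting form, the drawing and the kind of step, and no number, the forecaster saw a crowded, cationic half-sandwich centre on which the free carbonyl oxygen O6 lay well placed to reach H3. It took C3 for a vinylic, electron-rich position already touching Rh5, a pre-organised start that needed little reorganisation, and it counted the closing of the metallacycle in favour of the step. It set the costs in twisting the heteroaryl link towards coplanarity and in crowding between the oxime and the methylated ring, and it judged that this crowding raised the barrier slightly while the cationic metal acidified H3 and lowered it. With nothing around the complex to stabilise the charge, it settled on a modest barrier. For the end of the step it pictured acetic acid held through its carbonyl oxygen, with the new hydroxyl free to form hydrogen bonds, and it reckoned that a strong metal-carbon bond roughly offset the metal-acetate bond and the carbon-hydrogen bond that were lost. It therefore called the step almost thermoneutral, perhaps slightly uphill on account of the oxime. It placed the saddle point fairly late in metal-carbon bonding, with the metal-carbon distance only slightly longer than its final value and the bond from C3 to H3 well stretched, the proton mid-transfer to O6.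

OrbMol v2 imitates ωB97M-V/def2-TZVPD; a small network taught at this level on like steps corrected the electronic energies. The energies come first. Numbers mean gas-phase electronic energy, counted from the starting form. The step demands a climb of 6.4 kcal/mol to the saddle point. The path was traced from one starting conformer. The guess for the barrier, 12.5 kcal/mol, was 6.1 kcal/mol too high. The product form then faces 12.9 kcal/mol for the reverse step. Counted from the start, the final form is 6.5 kcal/mol lower. On the end minus the start the forecaster gave 1.5 kcal/mol, which is 8.0 kcal/mol too high. Electronic energies contain no zero-point energy, while a hydrogen moves in this step.

The geometries follow the metal and the hydrogen in turn. In the reactant form Rh5-C3 is 2.45 Å, at the saddle point 2.21 Å, in the product form 2.07 Å. On Rh5-C3 in the transition state the forecaster named 2.20 Å, which is 0.01 Å too short. In the reactant form C3-H3 is 1.09 Å, at the saddle point 1.31 Å. The guess for C3-H3 in the transition structure, 1.34 Å, proved 0.03 Å too long. At the saddle point H3-O6 is 1.31 Å, in the product form 0.99 Å. The angle C3-H3-O6 measures 175° in the transition state. The product drawing holds a ring through Rh5, N1 and C3, and acetic acid stays on the metal through O2. At the saddle point Rh5-O2 reads 2.10 Å; it is 2.06 Å in the reactant form and 2.17 Å in the product form. At the saddle point the angle O2-Rh5-C3 comes to 96°. At the transition state the angle N1-Rh5-C3 is 77°, in the product form 78°.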